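The reactant `[CH3:5][CH2:7][N+:2](C)(C)[CH-:9]C#N` has a cationic nitrogen, N2, that bears two methyl groups, an ethyl group and the anionic carbon C9, and C9 carries one hydrogen and a cyano group. The reaction as drawn is `C[N+:2](C)([CH2:7][CH3:5])[CH-:9]C#N>>[CH2:5]=[CH2:7].C[N:2](C)[CH2:9]C#N`. The step drawn here, read from left to right, is an alpha',beta elimination of a free ammonium ylide over five centres, the ylide carbon taking the beta hydrogen, giving an alkene and a tertiary amine. In the ethyl group, C7 is the methylene carbon bonded to N2, and C5 is the terminal carbon, which bears H5 and two other hydrogens. The H5-C9 bond forms, and the H5-C5 and C7-N2 bonds break. C5-C7 rises to a double bond, which is the new bond of the alkene `[CH2:5]=[CH2:7]`. In the amine `C[N:2](C)[CH2:9]C#N`, N2 is a neutral nitrogen, and C9 now bears the former H5 beside its own hydrogen and the cyano group. B3LYP-D3(BJ)/def2-SVP, gas phase, for energies, geometries and harmonic frequencies alike; in this class one molecule passes through the saddle point, and both barriers count from the reactant at its lowest located minimum. The energy that vibrations keep at absolute zero, the zero-point energy, differs between starting point and saddle point: that difference is added to the electronic barrier. -4.1 kcal/mol: that is the correction of this step, whose barrier is 15.5 kcal/mol in electronic energy and 11.4 kcal/mol with zero-point energy. Four in five corrections among 35 counted steps of this class fall between -4.0 kcal/mol and -1.6 kcal/mol; the median is -3.2 kcal/mol; the step told here lies under that range. Taking 3.2 kcal/mol off the electronic barrier of each of these steps gave the one with zero-point energy to within 1.6 kcal/mol in at least four cases in five: the margin to keep. 15.5 kcal/mol less 3.2 kcal/mol leaves 12.3 kcal/mol; computed: 11.4 kcal/mol; the gap, 0.9 kcal/mol, lies inside the margin; the margin is the longer of that range's two sides from the median, so a step beyond the end nearer the median can still lie inside it. On the same geometries the more reliable ωB97M-V/def2-TZVP gives this step an electronic barrier of 26.0 kcal/mol.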